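`CC(C)(c1ccccc1F)[C:6]#[CH:7].Cl[B:5](Cl)[Cl:4]>>CC(C)(c1ccccc1F)/[C:6](=[CH:7]/[Cl:4])[B:5](Cl)Cl`

`CC(C)(OC(F)(F)F)[C:6]#[CH:7].Cl[B:5](Cl)[Cl:4]>>CC(C)(OC(F)(F)F)/[C:6](=[CH:7]/[Cl:4])[B:5](Cl)Cl`

The two reactions shown share their class: either one, taken from left to right as drawn, is a haloboration of an alkyne, boron and the halogen adding to one side over four centres.

In both reactions the left-hand side holds two separate molecules: boron trichloride, whose boron B5 carries three chlorine atoms, one of them Cl4, and a terminal alkyne, whose triple bond joins the internal carbon C6 to the terminal carbon C7, which bears a hydrogen. The right-hand side holds one molecule, in which C6 carries B5 with its two remaining chlorine atoms and C7 carries Cl4 and the hydrogen. Two bonds are new on the right-hand side, C6-B5 and C7-Cl4. B5-Cl4 is gone. The C6-C7 triple bond of the left-hand side is a double bond on the right-hand side. One group is changed from one member to the other, and it stands on none of the atoms whose bonds change. C6 is bonded to a carbon that bears two methyl groups and this group. In the 2-fluorophenyl member the group is a benzene ring, attached through one ring carbon, with fluorine on the adjacent ring carbon. In the trifluoromethoxy member the group is attached through an oxygen atom, and that oxygen carries a carbon with three fluorine atoms. On each side of each reaction, the attaching atom of the group lies two bonds from C6.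

Lower means more negative or less positive, and a lower member is named only where the two differ by more than 1.0 kcal/mol; the four reaction energies are computed at B3LYP-D3(BJ)/def2-SVP for the gas phase; neither kind of energy has structures of its own: structures and harmonic frequencies are those of B3LYP-D3(BJ)/def2-SVP; for both members the reaction energy is taken between the separate, relaxed molecules of the two sides, right-hand side less left-hand side; free energy is meant at 298.15 K, with each molecule as an ideal gas at 1 atm; a product that is one molecule has less free motion than the two reactants had, and only the free energy counts that loss of entropy.

In electronic energy, -19.4 kcal/mol is computed as the reaction energy of the 2-fluorophenyl member, -21.6 kcal/mol as that of the trifluoromethoxy member: a difference of 2.2 kcal/mol, and the trifluoromethoxy member lies lower.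

In free energy the 2-fluorophenyl member shows a reaction energy of -5.1 kcal/mol, the trifluoromethoxy member one of -7.6 kcal/mol; the two differ by 2.5 kcal/mol, with the trifluoromethoxy member the lower.

Run the trifluoromethoxy member's reaction forwards and the 2-fluorophenyl member's backwards, on paper: the energy of that exchange is the trifluoromethoxy member's reaction energy less the 2-fluorophenyl member's.

The shifts from electronic energy to free energy are +14.3 kcal/mol (the 2-fluorophenyl member) and +14.0 kcal/mol (the trifluoromethoxy member); the difference reads -2.2 kcal/mol in electronic energy and -2.5 kcal/mol in free energy and so changes by 0.3 kcal/mol.

In this class, where 33 pairs of 38 reactions are counted, a pair's difference changes by a median of 0.3 kcal/mol, against 13.7 kcal/mol for a reaction energy alone, both as sizes; in eight pairs out of ten the change is 0.9 kcal/mol or less; a lower member can be named in electronic energy in 23 pairs: in free energy the same member is lower in 22, the other in none, and the call is too close in 1; this pair is part of that count.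

Looking ahead to the next pair of this class, take the difference in free energy to be its value in electronic energy: within 0.9 kcal/mol of that value eight times out of ten; the ranking is kept in 22 of 23 ranked pairs; for a single reaction energy the median shift is 13.7 kcal/mol, two times the difference's 0.3 kcal/mol or more; the accuracy of the harmonic treatment is not what these counts test.

This pair: a change of 0.3 kcal/mol in the difference, within the 0.9 kcal/mol that covers eight pairs in ten; and the trifluoromethoxy member keeps the lower reaction energy from electronic energy to free energy.

How often such an estimate holds was counted on some computed cases of the class; for further cases it may hold less often.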